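Question: in `[H]/N=C1/C(=C)[C@@:6]2(C)[CH-:1][N@@H+:2]12>>[H]/N=C1/C(=C)[C:6](C)=[CH:1][NH:2]1`, with N2-C6 to be broken and C6-C1 to be raised to a double bond, how high is the barrier of the step? A carbon-nitrogen bond breaks and a carbon-carbon single bond becomes a double bond: this step and the other members of its class, steps that start from one molecule, taken from a public data set and computed anew, share this pattern of bonds. The sorting looks at the changing bonds and at which of them share an atom, at nothing beyond in the molecule; the members hold up to 10 non-hydrogen atoms.

The reactant is a neutral molecule of two fused rings that share the N2-C6 bond. Its ring of three atoms holds N2, C1 and C6. Its ring of four atoms holds N2, C6, a carbon bearing an exocyclic methylene group, and a carbon bearing an exocyclic imine group whose nitrogen carries a hydrogen. N2 is bonded to C1, C6, the imine carbon and a hydrogen, and it carries the formal positive charge. C1 bears one hydrogen and the formal negative charge. C6 is a stereocentre, bonded to N2, C1, a methyl group and the methylene-bearing carbon.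

The product has one ring of five atoms, made up of N2, C1, C6, the methylene-bearing carbon and the imine carbon, with C6-C1 as its new double bond. N2 is now a neutral nitrogen bearing one hydrogen, C1 a ring carbon bearing one hydrogen, and C6 a ring carbon bearing the methyl group.

In this class one molecule passes through the saddle point; level, geometries and harmonic frequencies: B3LYP-D3(BJ)/def2-SVP, gas phase; both barriers count from the minimum at the reactant end of the path. To the electronic barrier is added the change in zero-point energy, the energy that a molecule's vibrations keep even at absolute zero. This step has an electronic barrier of 5.1 kcal/mol; with zero-point energy it stands at 4.2 kcal/mol: a correction of -0.9 kcal/mol. Over 74 counted steps of the class: a median correction of -1.1 kcal/mol, -1.4 kcal/mol to -0.7 kcal/mol for four in five; this step's correction lies inside that range. A margin of 0.4 kcal/mol around the electronic barrier less 1.1 kcal/mol took in at least four in five of these steps: keep it for a further step. What the median correction gives here, 4.0 kcal/mol, misses the computed 4.2 kcal/mol by 0.2 kcal/mol: inside the margin.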